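`COC(=O)[CH-:3][S@@+:6](C)[CH2:7][C:1](N(C)C)=[CH2:9]`

In the reactant, C3 carries the formal negative charge, a hydrogen and a methyl ester group. C3 is bonded to S6, which carries the formal positive charge, a methyl group and C7. C7 is a methylene carbon joined to C1, and C1 holds a dimethylamino group and a double bond to the methylene end C9. The reaction as drawn is `COC(=O)[CH-:3][S@@+:6](C)[CH2:7][C:1](N(C)C)=[CH2:9]>>COC(=O)[C@H:3]([CH2:9][C:1](N(C)C)=[CH2:7])[S:6]C`. As drawn, from left to right, this step is a [2,3]-sigmatropic rearrangement of an allylic sulfonium or ammonium ylide.

Comparing the two sides, C9-C3 forms and C7-S6 breaks. C1-C7 rises to a double bond, and C9-C1 drops to a single bond. In the product, S6 is a neutral sulfur that keeps its methyl group and its bond to C3, and C3 now holds a hydrogen, the ester group, S6 and C9.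

The saddle point and the minima on both sides were optimised at B3LYP-D3(BJ)/def2-SVP in the gas phase, and every other level here is a single point on those geometries. How high is the barrier at the level of the optimisation? What does each of the other levels give for this saddle point, and how far does each value stand from the first? What reaction energy does each level assign to the step?

The setting, unless another is named: electronic energy, B3LYP-D3(BJ)/def2-SVP, the gas phase, with a barrier measured from the reactant at its lowest located minimum. In the calculation, the step faces a 12.0 kcal/mol barrier at B3LYP-D3(BJ)/def2-SVP in the gas phase, in electronic energy, above the reactant at its lowest located minimum. With the basis set exchanged, the same geometries give an 11.9 kcal/mol barrier at B3LYP-D3(BJ)/6-31G(d)//B3LYP-D3(BJ)/def2-SVP in the gas phase, in electronic energy, above the reactant at its lowest located minimum. On those geometries, the next level gives a 17.3 kcal/mol barrier at PBE0-D3(BJ)/def2-TZVP//B3LYP-D3(BJ)/def2-SVP in the gas phase, in electronic energy, above the reactant at its lowest located minimum. The remaining level yields a 21.1 kcal/mol barrier at ωB97X-D/def2-TZVP//B3LYP-D3(BJ)/def2-SVP in the gas phase, in electronic energy, above the reactant at its lowest located minimum.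

Now the passage from reactant to product. At the level of the optimisation, the step comes with a -36.9 kcal/mol reaction energy at B3LYP-D3(BJ)/def2-SVP in the gas phase, in electronic energy, between the reactant and the product, each at its lowest located minimum. On the same geometries, the other levels then give a -38.8 kcal/mol reaction energy at B3LYP-D3(BJ)/6-31G(d)//B3LYP-D3(BJ)/def2-SVP in the gas phase, in electronic energy, between the reactant and the product, each at its lowest located minimum, followed by a -31.2 kcal/mol reaction energy at PBE0-D3(BJ)/def2-TZVP//B3LYP-D3(BJ)/def2-SVP in the gas phase, in electronic energy, between the reactant and the product, each at its lowest located minimum. The remaining level yields a -34.2 kcal/mol reaction energy at ωB97X-D/def2-TZVP//B3LYP-D3(BJ)/def2-SVP in the gas phase, in electronic energy, between the reactant and the product, each at its lowest located minimum.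

How far, then, does each barrier stand from the value at the level of the optimisation? Taking the levels in the same order, with B3LYP-D3(BJ)/def2-SVP as the reference, B3LYP-D3(BJ)/6-31G(d)//B3LYP-D3(BJ)/def2-SVP moves the barrier, counted from the reactant at its lowest located minimum, by no more than 0.1 kcal/mol, in electronic energy in the gas phase: the two values count as about the same. For the next level, with B3LYP-D3(BJ)/def2-SVP as the reference, PBE0-D3(BJ)/def2-TZVP//B3LYP-D3(BJ)/def2-SVP gives a barrier, counted from the reactant at its lowest located minimum, that is 5.3 kcal/mol higher, in electronic energy in the gas phase. For the remaining level, with B3LYP-D3(BJ)/def2-SVP as the reference, ωB97X-D/def2-TZVP//B3LYP-D3(BJ)/def2-SVP gives a barrier, counted from the reactant at its lowest located minimum, that is 9.1 kcal/mol higher, in electronic energy in the gas phase.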